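`c1cncc(C/[C:9](=[O+:4]/[O-:8])[CH2:3]c2cccnc2)c1`

C9 is the carbon of a carbonyl oxide, double-bonded to O4, which carries the formal positive charge; O4 is singly bonded to O8, which carries the formal negative charge and has no other neighbour. Beyond O4, C9 bears two identical arms, each a methylene group with a pyridine ring attached through the ring carbon meta to the nitrogen. The methylene carbon of one arm is C3, bonded directly to C9, and H3 is one of its two hydrogens. The molecule is neutral overall, and C3, C9, O4 and O8 make an open chain in that order. Drawn with labels, the step is `c1cncc(C/[C:9](=[O+:4]/[O-:8])[CH2:3]c2cccnc2)c1>>c1cncc(C/[C:9]([O:4][OH:8])=[CH:3]/c2cccnc2)c1`. As drawn, from left to right, this step is a 1,4-shift of a hydrogen from the syn alkyl group of a carbonyl oxide to its end oxygen. H3 changes partner across that chain: the H3-C3 bond breaks and the H3-O8 bond forms. C3-C9 rises to a double bond and C9-O4 drops to a single bond, and the two formal charges are gone. New in the product, `[OH:8][O:4]/[C:9](=[CH:3]\c1cccnc1)Cc1cccnc1`, are a hydroperoxy group on C9, with the former H3 now on O8, and the double bond between C9 and C3, which leaves C3 with one hydrogen and its pyridine ring. The two barriers are taken from the reactant at its lowest located minimum; one level serves throughout, B3LYP-D3(BJ)/def2-SVP in the gas phase, for geometries and harmonic frequencies too; in this class one molecule passes through the saddle point. To the electronic barrier is added the change in zero-point energy, the energy that a molecule's vibrations keep even at absolute zero. This step's barrier is 19.7 kcal/mol in electronic energy and 16.6 kcal/mol with zero-point energy: a correction of -3.1 kcal/mol. Among 52 steps of this class the correction runs from -3.1 kcal/mol to -2.4 kcal/mol in four cases of five, with -2.7 kcal/mol as its median; the step told here lies at the lower end of that range. For a further step of the class: its electronic barrier less 2.7 kcal/mol, margin 0.4 kcal/mol: enough in at least four of five counted steps. Applied here the rule yields 17.0 kcal/mol, the calculation 16.6 kcal/mol; that leaves 0.4 kcal/mol, which is inside the margin.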